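The forecaster pictured one coupled event on seeing this reaction: `Clc1cccc[c:2]1[C:8](=[O:9])[N-:3][Cl:5]>>Clc1cccc[c:2]1[N:3]=[C:8]=[O:9].[Cl-:5]`. As drawn, from left to right, this step is a Hofmann rearrangement of an N-haloamide anion to an isocyanate and a halide ion. What can be read off the drawing before anything else? On the left, N3 carries a formal negative charge and is bonded to Cl5 and to the carbonyl carbon C8. The ring is attached through C2 to C8, and a chlorine stands on the ring carbon next to C2. On the right, the ring is attached through C2 to N3, and Cl5 stands alone as chloride. C2-N3 forms, C2-C8 breaks and N3-Cl5 breaks, and C8-N3 rises to a double bond.

What has to be known first is how these changes relate to each other. The forecaster reasoned that loss of chloride should lead, on the mistaken premise that the anionic nitrogen would push electron density into the antibonding region of N3-Cl5, which is really fed by the migrating C2-C8 bond. It expected the aryl shift to come next, as an electron-deficient nitrogen appeared.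

How high should the climb be? The forecaster reasoned that the chlorine on the ring would slightly weaken the ability of the ring to shift with its bonding pair. It thought the crossing would cost a little extra for that reason. It also expected the surrounding medium to stabilise the departing chloride well. The forecaster concluded that one firm figure for the barrier could be named.

And what should the transition state look like? The forecaster pictured a bridged arrangement with the ring sitting between C8 and N3. It expected C2-N3 to be still long there. It reasoned that N3-Cl5 should be stretched considerably beyond its normal length, since chloride departure would run ahead of the aryl shift. The forecaster concluded that the transition state should be central, with the break to chlorine well along and the bond to the aryl carbon only partly along.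

Every height from here on needs a stated footing. The level is B3LYP-D3(BJ)/def2-TZVP//B3LYP-D3(BJ)/ma-def2-SVP (with p functions on hydrogen) in a conductor-like polarizable continuum model of water and the energies are given in electronic energy, unless something else is named; a barrier is counted from the reactant at its lowest located minimum; the geometries were optimised in that medium too. What does the whole step come to? The calculation assigns it a -39.6 kcal/mol reaction energy in electronic energy between the separate, relaxed molecules of the two sides at B3LYP-D3(BJ)/def2-TZVP//B3LYP-D3(BJ)/ma-def2-SVP (with p functions on hydrogen) in a conductor-like polarizable continuum model of water. And the climb from the reactant? The computed profile holds a 16.3 kcal/mol barrier in electronic energy above the reactant at its lowest located minimum at B3LYP-D3(BJ)/def2-TZVP//B3LYP-D3(BJ)/ma-def2-SVP (with p functions on hydrogen) in a conductor-like polarizable continuum model of water. The blind forecast of 23.0 kcal/mol for the barrier in electronic energy above the reactant at its lowest located minimum at B3LYP-D3(BJ)/def2-TZVP//B3LYP-D3(BJ)/ma-def2-SVP (with p functions on hydrogen) in a conductor-like polarizable continuum model of water came out 6.7 kcal/mol too high.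

Now the geometry, starting with the bond to the leaving atom. The optimised structures have an N3-Cl5 distance of 1.81 Å at the reactant end of the path and then an N3-Cl5 distance of 2.41 Å at the transition state. The forecast of 2.35 Å for N3-Cl5 came out 0.06 Å too short, which counts as a hit. What of the new bond to the ring? The computed path has a C2-N3 distance of 1.38 Å at the product end of the path and, on the way there, a C2-N3 distance of 1.92 Å at the transition state. The forecast of 2.05 Å for C2-N3 came out 0.13 Å too long, which counts as a hit. The bond the ring must leave also needs checking: the path shows a C2-C8 distance of 1.52 Å at the reactant end of the path and then a C2-C8 distance of 1.61 Å at the transition state.

What do the bonds look like beyond their distances? Bond orders are Wiberg bond orders in the IAO basis and charges are IAO charges, at B3LYP-D3(BJ)/ma-def2-SVP (with p functions on hydrogen). The optimised transition state has C2-N3 with a bond order of 0.35 at the transition state and N3-Cl5 with a bond order of 0.33. The bond order of C2-C8 at the transition state, 0.68, is larger than that of N3-Cl5, 0.33. Around the carbonyl carbon stand C8-N3 with a bond order of 1.63 at the transition state and O9-C8 with a bond order of 1.58. Where has the charge gone? The leaving atom has -0.13 e on Cl5 at the reactant end of the path and then -0.70 e on Cl5 at the transition state, while its old partner has -0.53 e on N3 at the reactant end of the path and then -0.33 e on N3 at the transition state.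

How many stages does the computed path have? The path has a single stage. That leaves the question of position along it. N3-Cl5 has covered 64% of the way to its product bond order at the transition state. C2-N3 has covered 31% of the way to its product bond order. C2-C8 has covered 26% of the way to its product bond order. The three forming and breaking bonds have made 40% of their change in bond order on average. The step carries a synchronicity of 0.70 at the transition state. The blind forecast that the transition state would be central holds: the transition state is central.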